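The question is which number stands for the barrier of this step, when one and the same saddle point can be quoted as several.

In `CC(=O)/[CH:6]=[CH:7]/[CH:4]=[CH2:3].CCOC[CH:5]=[O:1]>>CCOC[C@@H:5]1[C@@H:6](C(C)=O)[CH:7]=[CH:4][CH2:3][O:1]1`, the diene `[CH2:3]=[CH:4]/[CH:7]=[CH:6]/C(C)=O` carries an acetyl group on C6 and ends in a methylene end at C3, while the aldehyde `CCOC[CH:5]=[O:1]` carries an ethoxymethyl group on its carbonyl carbon C5, which is bonded to the carbonyl oxygen O1. Two bonds form, C6-C5 and C3-O1, and the product `CCOC[C@H:5]1[O:1][CH2:3][CH:4]=[CH:7][C@@H:6]1C(C)=O` is a six-membered ring holding O1, C5, C6, C7, C4 and C3. In the same step, C5-O1, C6-C7 and C4-C3 each drop to a single bond, and C7-C4 rises to a double bond.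

The step drawn here, read from left to right, is a hetero-Diels-Alder reaction of a diene with a heterodienophile.

The transition state is exo, with the acetyl carbonyl group s-cis to the C6-C7 double bond and the reacting atoms in a ring of six atoms. How high is the climb to that saddle point, how does the figure move with the kind of energy, and how does it move with the level?

The setting, unless another is named: electronic energy, ωB97M-V/def2-TZVP//B3LYP-D3(BJ)/def2-SVP, the gas phase, with a barrier measured from the separated molecules. The saddle point carries a barrier of 23.8 kcal/mol in electronic energy above the separated molecules at ωB97M-V/def2-TZVP//B3LYP-D3(BJ)/def2-SVP in the gas phase. The first correction brings a barrier of 26.6 kcal/mol in electronic energy with zero-point energy above the separated molecules at ωB97M-V/def2-TZVP//B3LYP-D3(BJ)/def2-SVP in the gas phase.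

The enthalpy of activation is the difference in enthalpy between the saddle point and the starting molecules, with vibrational and thermal terms included. For this step the calculation reports a barrier of 25.4 kcal/mol in enthalpy above the separated molecules at ωB97M-V/def2-TZVP//B3LYP-D3(BJ)/def2-SVP in the gas phase.

Turning to free energy, the saddle point stands at a barrier of 41.2 kcal/mol in free energy (harmonic, 1 atm) above the separated molecules at ωB97M-V/def2-TZVP//B3LYP-D3(BJ)/def2-SVP in the gas phase. The treatment of the low modes is the next choice, and it yields a barrier of 41.6 kcal/mol in free energy (low modes after Grimme, 1 atm) above the separated molecules at ωB97M-V/def2-TZVP//B3LYP-D3(BJ)/def2-SVP in the gas phase. The standard state is the last choice among the kinds of energy. Moving it, the harmonic treatment gives a barrier of 39.3 kcal/mol in free energy (harmonic, 1 M) above the separated molecules at ωB97M-V/def2-TZVP//B3LYP-D3(BJ)/def2-SVP in the gas phase. With the low-mode treatment kept, the climb comes out as a barrier of 39.7 kcal/mol in free energy (low modes after Grimme, 1 M) above the separated molecules at ωB97M-V/def2-TZVP//B3LYP-D3(BJ)/def2-SVP in the gas phase.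

The level of theory is the remaining variable, and the geometries stay as they are.

Level after level on the same structures (the saddle point and the minima on both sides, from B3LYP-D3(BJ)/def2-SVP), the barrier in electronic energy above the separated molecules in the gas phase reads 16.7 kcal/mol at B3LYP-D3(BJ)/def2-SVP, 28.2 kcal/mol at B3LYP/6-31G(d), 16.5 kcal/mol at B3LYP-D3(BJ)/6-31G(d), 21.7 kcal/mol at M06-2X/6-311+G(d,p) and 23.8 kcal/mol at ωB97M-V/def2-TZVP. Each shift below is counted against the level of the geometries. Taken singly, from B3LYP-D3(BJ)/def2-SVP to B3LYP/6-31G(d)//B3LYP-D3(BJ)/def2-SVP the barrier, counted from the separated molecules, rises by 11.5 kcal/mol; both barriers are in electronic energy in the gas phase. For the next pair, from B3LYP-D3(BJ)/def2-SVP to B3LYP-D3(BJ)/6-31G(d)//B3LYP-D3(BJ)/def2-SVP the barrier, counted from the separated molecules, moves by 0.2 kcal/mol: the two values count as about the same; both barriers are in electronic energy in the gas phase. For the remaining pair, from B3LYP-D3(BJ)/def2-SVP to M06-2X/6-311+G(d,p)//B3LYP-D3(BJ)/def2-SVP the barrier, counted from the separated molecules, rises by 5.0 kcal/mol; both barriers are in electronic energy in the gas phase.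

Where does the step lead? The path ends with a reaction energy of -20.5 kcal/mol in electronic energy between the minima at the two ends of the path at B3LYP-D3(BJ)/def2-SVP in the gas phase. The step shows a reaction energy of -23.8 kcal/mol in electronic energy between the minima at the two ends of the path at ωB97M-V/def2-TZVP//B3LYP-D3(BJ)/def2-SVP in the gas phase.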